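What could the forecaster see, and what could it not? It saw the reaction as drawn, `C/[CH:8]=[N:7]/[C@:5](C)(O)[NH:1]C>>C[C@@H:8](/[N:7]=[C:5](/C)O)[NH:1]C`, together with the bonds that change, the level and the medium. It saw no number of the calculation.

What can anyone read off that drawing? In the reactant, C5 carries a methyl group, a hydroxyl group, N7 and the methylamino nitrogen N1. N7 is doubly bonded to C8, which carries the other methyl group. In the product, the methylamino group sits on C8, while C5 keeps its methyl and hydroxyl groups and is doubly bonded to N7. N1-C8 forms and C5-N1 breaks. C8-N7 drops to a single bond and C5-N7 rises to a double bond. At the transition state the reacting atoms N1, C5, N7 and C8 form a ring of four atoms.

From these structures alone, what should the climb cost? The forecaster reasoned that this migration would be electronically unfavourable, since the nitrogen lone pair would have to bridge both carbons at once. It expected the barrier to stand above those of typical additions or eliminations. It thought the hydroxyl group and N7 would reduce the barrier somewhat by stabilising positive charge on C5. The forecaster judged the two ends of the step roughly comparable in stability, and it reasoned that the step would be close to thermoneutral. A thermoneutral step should place the transition state centrally. The breaking C5-N1 and the forming N1-C8 should then be stretched to similar lengths.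

Now the tests, one at a time. What marks the saddle point on this route? The optimised structure has a single imaginary frequency of 356i cm-1.

How high is the climb? What follows is electronic energy at ωB97M-V/def2-TZVP on geometries from B3LYP-D3(BJ)/def2-SVP in the gas phase wherever nothing else is named, with each barrier counted from the minimum at the reactant end of the path. In the calculation, the barrier in electronic energy above the minimum at the reactant end of the path in the gas phase, always with the saddle point and the minima on both sides as optimised at B3LYP-D3(BJ)/def2-SVP, comes to 51.1 kcal/mol at B3LYP-D3(BJ)/def2-SVP, 51.3 kcal/mol at M06-2X/def2-TZVP and 50.1 kcal/mol at ωB97M-V/def2-TZVP. The blind forecast of 38.0 kcal/mol for the barrier in electronic energy above the minimum at the reactant end of the path at ωB97M-V/def2-TZVP//B3LYP-D3(BJ)/def2-SVP in the gas phase came out 12.1 kcal/mol too low.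

What separates the two ends of the path in energy? The step comes with a reaction energy in electronic energy between the minima at the two ends of the path at ωB97M-V/def2-TZVP//B3LYP-D3(BJ)/def2-SVP in the gas phase that comes to -8.1 kcal/mol. At this level the step runs further downhill than the nearly thermoneutral one that the forecaster expected.

How long is the forming bond at the saddle point? The path ends with N1-C8 at 1.49 Å at the product end of the path and passes through N1-C8 at 1.81 Å at the transition state. The forecast of 2.05 Å for N1-C8 came out 0.24 Å too long.

And the bond that has to go? The reactant end supplies C5-N1 at 1.44 Å at the reactant end of the path, and the saddle point has C5-N1 at 1.59 Å at the transition state. The forecast of 2.05 Å for C5-N1 came out 0.46 Å too long.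

Distances need a second witness, so bond orders come next. Bond orders are Wiberg bond orders in the IAO basis and charges are IAO charges, at B3LYP-D3(BJ)/def2-SVP. The saddle point carries N1-C8 with a bond order of 0.59 at the transition state and C5-N1 with a bond order of 0.81. Around N7 stand C8-N7 with a bond order of 1.29 and C5-N7 with a bond order of 1.11.

How much of each change has happened by then? Counted against the whole path, N1-C8 stands at 61% of its change in bond order, and C5-N1 stands at 19% of its change in bond order.

Which motion carries the imaginary mode? Here, of the stretching of the two forming and breaking bonds in the imaginary mode, N1-C8 makes up 98%.

What of the sequence along the path? Along the path N1-C8 changes before C5-N1, and the path runs in two stages through a single transition state, with no minimum between them.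

One question remains, the position of the saddle point: the two forming and breaking bonds have made 40% of their change in bond order on average at the transition state. The blind forecast that the transition state would be central holds: this is a central transition state.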